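I have this reaction, `O=c1o[c:1](C(F)(F)F)[cH:4][cH:8][cH:3]1.CC(=O)[C:9]#[CH:6]>>CC(=O)[C:9]1=[CH:6][C@@:1]2(C(F)(F)F)OC(=O)[C@@H:3]1[CH:8]=[CH:4]2`: which bonds have to be made and broken, and what barrier does the calculation give for it?

The step drawn here, read from left to right, is a Diels-Alder reaction of a 2-pyrone with an alkyne.

Two bonds have to be made, C3-C9 and C1-C6. No bond is broken outright, and the remaining changes are changes of bond order. Take the partners one at a time. The ring partner `O=c1[cH:3][cH:8][cH:4][c:1](C(F)(F)F)o1` is a six-membered ring of five carbons and one oxygen. Its ring oxygen is bonded to the carbonyl carbon and to C1, and C1 carries the trifluoromethyl group. From C1 the ring runs through C4, C8 and C3, each bearing one hydrogen, and C3 closes back onto the carbonyl carbon. Written with localised bonds, this ring has C4-C1 and C3-C8 as double bonds and C8-C4 as a single bond. The partner `[CH:6]#[C:9]C(C)=O` is a terminal alkyne: C6 bears a hydrogen, and C9 bears the acetyl group. As drawn, the acetyl-bearing C9 bonds to C3, the ring carbon attached to the carbonyl carbon, and the hydrogen-bearing C6 bonds to C1, the ring carbon that holds the trifluoromethyl group. C4-C1 and C3-C8 each drop to a single bond, and C8-C4 rises to a double bond. C9-C6, a triple bond in the alkyne, is a double bond in the product. New in the product is a six-membered carbon ring, C1, C6, C9, C3, C8 and C4, spanned between C1 and C3 by a bridge of the ring oxygen and the carbonyl carbon. C1 now bears the trifluoromethyl group, the oxygen, C4 and C6, and C3 bears its hydrogen, the carbonyl carbon, C8 and C9.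

Geometries from B3LYP-D3(BJ)/def2-SVP; on them electronic energies in the gas phase, barriers from the separated molecules. This step's barrier reads 18.3 kcal/mol at M06-2X/def2-TZVP and 18.0 kcal/mol at ωB97M-V/def2-TZVP, a move by -0.3 kcal/mol. Eight of ten of the 163 steps of its class computed alike show a move between -1.0 kcal/mol and -0.1 kcal/mol, with a median of -0.5 kcal/mol: this step lies inside that span. Between M06-2X/def2-TZVP and ωB97M-V/def2-TZVP the class's median move is small, -0.5 kcal/mol: on a next step of this class computed alike it is the allowance that counts: 0.5 kcal/mol around the barrier at M06-2X/def2-TZVP with the median added, as in eight of ten or more of these steps. For this step too the sum came within the allowance: 17.8 kcal/mol, 0.2 kcal/mol from its barrier at ωB97M-V/def2-TZVP; without the median added the miss is 0.3 kcal/mol; this step is one of the 163 steps counted.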